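Trust nothing that cannot be read off the drawing, and begin there. In `O=[C:6]=[C:2](F)F`, C2 carries two fluorine atoms, C6 carries the oxygen, and a double bond joins C2 to C6. In `FC(F)(F)[C:8]#[C:1]C1CCC1`, C8 carries the trifluoromethyl group, C1 carries the cyclobutyl group, and a triple bond joins C8 to C1. The right-hand side is `O=[C:6]1[C:2](F)(F)[C:8](C(F)(F)F)=[C:1]1C1CCC1`. There, C2 still holds both fluorine atoms, C6 still holds the oxygen, and C8 and C1 keep their groups. Two bonds form: C2-C8 and C6-C1. C2-C6 drops to a single bond. The triple bond C1-C8 ends as a double bond, and the new ring holds C6, C2, C8 and C1. The drawing shows where the atoms start and where they end; it shows nothing of the way between, and a sceptic asks about that way one point at a time.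

The step drawn here, read from left to right, is a [2+2] cycloaddition of a ketene with an alkyne to a cyclobutenone.

Before any number is believed, its terms must be fixed. Energies are given in electronic energy at B3LYP-D3(BJ)/def2-SVP in the gas phase and a barrier is counted from the complex of the two partners, unless something else is named. The bond orders are of Wiberg's kind, in the IAO basis and the charges are IAO charges.

How high is the pass that these atoms must cross? The calculation places an 11.3 kcal/mol barrier in electronic energy above the complex of the two partners at B3LYP-D3(BJ)/def2-SVP in the gas phase on this step. Beside it stands a 14.0 kcal/mol barrier in electronic energy above the complex of the two partners at ωB97M-V/def2-TZVP//B3LYP-D3(BJ)/def2-SVP in the gas phase.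

Where on the path does that transition state lie? The transition state comes at 17% of the stretch of the path in which the bonds change. How far have the bond changes come by then? Judged by how far the bond changes have come at the transition state, 25% on average (under 40% early, over 60% late), the transition state is early; the per cent of the stretch says where it lies on the way, which is another measure. Which of the two new bonds has come further there, C6-C1 or C2-C8? At the transition state, C6-C1 is further along than C2-C8. The path has a single stage.

What do C6-C1 and C2-C8 measure at the next point worth checking? Once 25% of the stretch of the path in which the bonds change lies behind, the electronic energy at B3LYP-D3(BJ)/def2-SVP in the gas phase has come to 10.1 kcal/mol above the complex of the two partners; C2-C8 measures 2.65 Å (bond order 0.20), C6-C1 measures 1.66 Å (0.63).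

Do the two bonds change together or one after the other? Along the path C2-C8 lags behind C6-C1. How far along the stretch does each pass the middle of its change? C6-C1 reaches half of its change at 21% of the stretch of the path in which the bonds change, and C2-C8 reaches half of its change at 64% of that stretch.

What has become of C2-C8, with C6-C1 beside it? Once 75% of the stretch of the path in which the bonds change lies behind, the electronic energy at B3LYP-D3(BJ)/def2-SVP in the gas phase has come to 7.0 kcal/mol below the complex of the two partners; C2-C8 measures 2.00 Å (bond order 0.63), C6-C1 measures 1.53 Å (0.88).

At 75% of that stretch the path is not yet at its end: the energy there lies 61.1 kcal/mol above the minimum at the product end of the path. The step as drawn comes out with a reaction energy of -68.1 kcal/mol in electronic energy between the minima at the two ends of the path at B3LYP-D3(BJ)/def2-SVP in the gas phase.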